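`C[C@H:1]1[C:5](=[O:7])[CH2:8][CH:3]=[C:4]1c1ccc(Cl)cc1>>C/[CH:1]=[C:4](\c1ccc(Cl)cc1)[CH:3]=[CH2:8].[C-:5]#[O+:7]`

`C[C@H:1]1[C:5](=[O:7])[CH2:8][CH:3]=[C:4]1Br>>C/[CH:1]=[C:4](\Br)[CH:3]=[CH2:8].[C-:5]#[O+:7]`

Each of the two reactions drawn here, read from left to right, is a cheletropic loss of carbon monoxide from a cyclic ketone to a diene.

One change separates the two structures: the 4-chlorophenyl member has a 4-chlorophenyl ring on C4, and the bromo member has a bromine atom on that same carbon. The rest of the drawing is shared, so the labels carry over. Each reactant is a five-membered cyclic ketone, with C1, C5, C8, C3 and C4 as its ring atoms. C5 is the carbonyl carbon, double-bonded to O7. C1 is a stereocentre bearing a methyl group and a hydrogen, C8 is a methylene, and C3 and C4 share the ring's carbon-carbon double bond.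

In both reactions C1-C5 and C8-C5 break, and no new sigma bond forms. C5 leaves with O7 as carbon monoxide. C1-C4 rises to a double bond, C3-C8 rises to a double bond, C5-O7 rises to a triple bond, and C4-C3 drops to a single bond. The other product is an open-chain diene running C1, C4, C3, C8, with the methyl group on C1 and C8 as its methylene end. The changed group sits directly on C4, an inner carbon of that diene. C4 holds neither breaking bond, but it is bonded to C1, which loses C1-C5, and the group stays on C4 in the product.

Which barrier is the lower is said only for gaps over 1.0 kcal/mol; the barriers are given in electronic energy, in the gas phase; the two barriers have the same kind of zero: the reactant at its lowest located minimum; each structure is the one optimised at B3LYP-D3(BJ)/def2-SVP, whatever the level of its energy.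

At B3LYP-D3(BJ)/def2-SVP, the 4-chlorophenyl member has a barrier of 53.6 kcal/mol and the bromo member one of 51.8 kcal/mol, a gap of 1.8 kcal/mol with the bromo member as the lower.

At ωB97M-V/def2-TZVP the calculation gives 55.6 kcal/mol for the 4-chlorophenyl member and 54.5 kcal/mol for the bromo member; between the two lies a gap of 1.1 kcal/mol, the bromo member being the lower.

The 4-chlorophenyl member's barrier moves by +2.0 kcal/mol from B3LYP-D3(BJ)/def2-SVP to ωB97M-V/def2-TZVP, the bromo member's by +2.7 kcal/mol: the gap (the bromo member's barrier less the 4-chlorophenyl member's) goes from -1.8 kcal/mol to -1.1 kcal/mol and so moves by 0.7 kcal/mol.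

Across 320 counted pairs of 264 reactions in this class, a gap moves by 0.4 kcal/mol in the median where a barrier moves by 2.5 kcal/mol (sizes alone), and by 0.8 kcal/mol or less in eight pairs of ten; where the gap is called at B3LYP-D3(BJ)/def2-SVP, in 131 pairs, the order holds at ωB97M-V/def2-TZVP in 107, turns in none and is too close to call in 24; this pair is one of those counted.

Where a further pair of the class comes in, the gap at B3LYP-D3(BJ)/def2-SVP stands for the gap at ωB97M-V/def2-TZVP, give or take 0.8 kcal/mol in eight cases of ten; a single barrier is another matter: its median move, 2.5 kcal/mol, is at least twice the gap's, 0.4 kcal/mol; the 0.8 kcal/mol comes from the spread of the gaps' moves and says nothing of the error of either level.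

With 0.7 kcal/mol, the move of this pair's gap lies within the allowance of 0.8 kcal/mol; the order of the two holds, with the bromo member the lower at B3LYP-D3(BJ)/def2-SVP as at ωB97M-V/def2-TZVP.

How often such an estimate holds was counted on some computed cases of the class; for further cases it may hold less often.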